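A: Look at `O=[S:5]1(=O)[CH2:4][CH:6]=[CH:9][CH2:1]1` as drawn. S5 carries two oxygens and stands in a five-membered ring between two methylene carbons, C1 and C4. C1 is joined to C9, C4 is joined to C6, and C6 and C9 share the ring's one carbon-carbon double bond.

B: Which bonds have to change to reach the products?

A: C4-S5 breaks and C1-S5 breaks, so sulfur leaves with its two oxygens as sulfur dioxide. On the carbon side, C4-C6 rises to a double bond, C9-C1 rises to a double bond, and C6-C9 drops to a single bond. The four carbons end up as an open chain with two double bonds, `C=CC=C`.

B: So no atom gains a new neighbour. What would one expect from the structures alone?

A: The forecaster reasoned that the electrons would shift in one cyclic motion along the carbon chain. It argued that nothing in the structure would point to a stepwise path through a diradical. It reasoned that the two methylene ends were equivalent and that the path should keep the mirror symmetry. Both carbon-sulfur bonds should then lengthen in step. The forecaster expected a single transition state and a path running in one stage from the ring to the separated fragments.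

B: Where on that path would the transition state stand, and how high?

A: The forecaster reasoned that an uphill reaction should place it toward the product side. It thought that partly formed conjugation would pull it back toward the middle. The forecaster concluded that the transition state would be central. For the height, the forecaster argued that breaking two carbon-sulfur bonds at once would be costly. It reasoned that the growing conjugation and the emerging sulfur dioxide would repay part of that cost at the transition state.

B: Then let us walk the path. What do we read at each stop?

A: The two carbon-sulfur bonds. Bond orders are Wiberg bond orders in the IAO basis. The level is B3LYP-D3(BJ)/def2-SVP in the gas phase and the energies are given in electronic energy, unless something else is named; a barrier is counted from the minimum at the reactant end of the path.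

B: Start on the climb, with S5 and its two neighbours in the ring.

A: On the climb the eye rests on S5 and its two methylene neighbours: at 24% of the stretch of the path in which the bonds change the electronic energy at B3LYP-D3(BJ)/def2-SVP in the gas phase is 13.3 kcal/mol above the minimum at the reactant end of the path, with C4-S5 at 2.09 Å (bond order 0.56), C1-S5 at 2.08 Å (0.57).

B: Where is the top of that climb?

A: The transition state comes at 46% of the stretch of the path in which the bonds change. As to its position, the blind forecast that the transition state would be central holds: judged by how far the bond changes have come, the transition state is central.

B: And how do the two bonds to sulfur share the work? Do they go one after the other?

A: Take each bond on its own: C4-S5 reaches half of its change at 43% of the stretch of the path in which the bonds change, and C1-S5 reaches half of its change at 43% of that stretch. The blind forecast that the two bonds would change together along the path holds: along the path C1-S5 and C4-S5 change together.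

B: How high is the top?

A: The calculation finds a barrier in electronic energy above the minimum at the reactant end of the path at B3LYP-D3(BJ)/def2-SVP in the gas phase that comes to 19.3 kcal/mol. Beside it stands a barrier in electronic energy above the minimum at the reactant end of the path at ωB97M-V/def2-TZVP//B3LYP-D3(BJ)/def2-SVP in the gas phase that comes to 33.4 kcal/mol. The blind forecast of 34.0 kcal/mol for the barrier in electronic energy above the minimum at the reactant end of the path at B3LYP-D3(BJ)/def2-SVP in the gas phase was 14.7 kcal/mol too high.

B: And past the top, toward the fragments?

A: Beyond the saddle point the eye goes back to S5, C1 and C4: at 75% of the stretch of the path in which the bonds change the electronic energy at B3LYP-D3(BJ)/def2-SVP in the gas phase is 12.9 kcal/mol above the minimum at the reactant end of the path, with C4-S5 at 2.64 Å (bond order 0.12), C1-S5 at 2.62 Å (0.12).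

B: Last question: what is the shape of the whole path from the ring to the fragments?

A: The blind forecast that the path would run in one stage holds: the path has a single stage.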